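`C/[N:3]=[C:7](\C)[O:4][c:5]1ccc(C(=O)C(F)(F)F)cc1`

How do I read this step from its structures, and what number belongs to it?

Begin with the groups at the reacting atoms: a methyl group sits on N3, another sits on C7, and C5 is the ring carbon of an aryl group with a trifluoroacetyl group para to it, as drawn in `C/[N:3]=[C:7](\C)[O:4][c:5]1ccc(C(=O)C(F)(F)F)cc1>>C[N:3]([C:7](C)=[O:4])[c:5]1ccc(C(=O)C(F)(F)F)cc1`.

As drawn, from left to right, this step is a Chapman rearrangement.

The molecule on the left is an aryl imidate, in which O4 links C7 to the ring at C5. The molecule on the right is a tertiary amide, with the aryl group on its nitrogen. The two are isomers, with one molecule on each side, and neither bears a formal charge.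

Read along the chain C5, O4, C7, N3 on the left: the links are single, single and double. O4 and N3 are bonded to C7 on both sides of the arrow. On the right, C5-N3 forms, a new bond between the ring carbon and nitrogen. C5-O4 breaks, and O4 is left with C7 as its one partner. O4-C7 rises to a double bond, and O4 is the carbonyl oxygen of the amide. C7-N3 drops to a single bond. N3 has two neighbours on the left and three on the right, where the aryl group has joined it.

In this class one molecule becomes another; the level is B3LYP-D3(BJ)/def2-SVP in the gas phase, for geometries and harmonic frequencies too; a reaction energy here is the product side's energy less the reactant side's, taken between the reactant and the product, each at its lowest located minimum. A correction of +0.9 kcal/mol leads from this step's reaction energy of -19.7 kcal/mol in electronic energy to -18.8 kcal/mol with zero-point energy. Zero-point energy is what vibrations hold even at absolute zero; no molecule is gained or lost here, so the correction reflects stiffer or softer vibrations, not more or fewer of them. Class aside, over 14,077 computed steps in which one molecule becomes another, none larger than 26 non-hydrogen atoms, the median of the corrections is 0.0 kcal/mol and four in five fall between -0.9 kcal/mol and +1.8 kcal/mol; a step of an unknown class can go by its electronic reaction energy alone, give or take 1.8 kcal/mol. In this one class 151 steps are counted: median correction +0.6 kcal/mol, four fifths of them between +0.3 kcal/mol and +0.8 kcal/mol; this step lies over that range. On a further step of the class the estimate of the reaction energy with zero-point energy is its electronic reaction energy plus 0.6 kcal/mol, give or take 0.3 kcal/mol, that range's farthest reach from its median; what the margin covers is the correction's spread, not the error of a reaction energy. This step by the coarser rule: -19.7 kcal/mol unchanged, against -18.8 kcal/mol from the calculation, a gap of 0.9 kcal/mol, inside that rule's margin of 1.8 kcal/mol. With the class's median instead, -19.7 kcal/mol plus 0.6 kcal/mol makes -19.1 kcal/mol, 0.3 kcal/mol away from the computed -18.8 kcal/mol, inside the class's margin of 0.3 kcal/mol; the nearer estimate is the class's; since the class's margin is the longer side of the class's range, a step beyond the end nearer the median can still lie inside that margin.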